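The reactant side is a single molecule, `C#[C:4][C@H:9](N)[C:8](=[O:3])[NH2:5]`: a stereocentre carbon that carries an ethynyl group, an amino group, a hydrogen and a primary amide group. The product side has two molecules, `N[CH:9]=[C:8]=[O:3]` and `C#[C:4][NH2:5]`. Read from one side to the other, N5-C4 forms, while C9-C4 breaks and C8-N5 breaks.

For the aminoketene and the ethynylamine, where the path ends, the product molecules lie side by side in one complex.

Reactant end of the path, transition state, product end: in that order, the Wiberg orders (IAO basis, at B3LYP-D3(BJ)/def2-SVP) of the bonds that change: N5-C4 0.01, 0.93, 1.22; C9-C4 1.04, 0.43, 0.00; C8-N5 1.25, 0.65, 0.01; C9-C8 0.89, 1.20, 1.67; C8-O3 1.72, 1.88, 2.09.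

N5 is the nitrogen of the amide group, C4 the inner carbon of the ethynyl group and C8 the carbonyl carbon; among the bonds that form or break the one furthest along at the transition state is N5-C4, which forms, at 76% of its change in bond order; the one least far along is C8-N5, which breaks, at 48%.

A synchronicity of 1 would mean that the bonds that form or break (N5-C4, C9-C4 and C8-N5) have all gone through the same share of their change in bond order at the transition state; it is 0.88, and the bonds that only change their order are not counted in it.

In e, and once more in the order reactant end of the path, transition state, product end, the labelled atoms bear these IAO charges, at B3LYP-D3(BJ)/def2-SVP: C4 -0.03, -0.01, 0.06; C9 -0.06, -0.18, -0.27; C8 0.43, 0.42, 0.44; N5 -0.48, -0.29, -0.49; O3 -0.48, -0.37, -0.25.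

The amide nitrogen N5 is bonded to the carbonyl carbon in the reactant and to the alkyne carbon in the ethynylamine, and at the transition state N5 is more positive than at the reactant end of the path, by 0.19 e, and than at the product end, by 0.20 e.

C9 is the stereocentre carbon, which keeps its amino group and its hydrogen and becomes the terminal carbon of the ketene unit; on the way to the transition state C9 has become more negative by 0.12 e: the largest such shift among the labelled atoms.

Reactant end of the path, transition state, product end: in that order, the sum of the Wiberg orders of the changing bonds that end at one atom: N5 (N5-C4 and C8-N5): 1.26, 1.58, 1.23, the transition state's the highest of the three; C9 (C9-C4 and C9-C8): 1.93, 1.63, 1.67, the transition state's neither the lowest nor the highest of the three by as much as 0.10.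

Highest at the transition state, by 0.10 or more against both ends, in 97, neither highest nor lowest by that much in 2, lowest in 1: that is how the sum of the orders of an atom's changing bonds stands in every 100 labelled nitrogen and oxygen atoms, in the steps computed for this set as this one was, that have two or more such bonds and are more positive at the transition state than at either end of the path; N5 is among the 97 with the highest sum at the transition state.

For the passage of the amide nitrogen from the carbonyl carbon to the alkyne carbon, with four of the labelled atoms in a ring at the transition state, the calculation gives a 92.2 kcal/mol barrier in electronic energy above the minimum at the reactant end of the path at ωB97M-V/def2-TZVP//B3LYP-D3(BJ)/def2-SVP in the gas phase.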